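What has to be made and broken, atom by atom, in `C/[N+:2]([CH2-:4])=[CH:1]/[C:6](C)=O.CCO[C:9]#[CH:5]>>CCO[C:9]1=[CH:5][C@H:1]([C:6](C)=O)[N:2](C)[CH2:4]1`?

As drawn, from left to right, this step is a 1,3-dipolar cycloaddition of an azomethine ylide to an alkyne.

Two bonds have to be made, C1-C5 and C4-C9, and no pair of atoms comes apart. Let us go through the two molecules in turn. The ylide has a chain of three reacting atoms, C1, N2 and C4. N2 carries the positive formal charge, a methyl group and a double bond to C1. C4 is a methylene end with the negative formal charge. C1 has one hydrogen and an acetyl group, whose carbonyl carbon is C6. In the alkyne, C9 bears the ethoxy group through its oxygen, and C5 bears a hydrogen. C5-C9 is a triple bond in the alkyne and a double bond in the product. The ring of the product has five atoms: C1, N2, C4, C9 and C5. N2 has three single bonds there, and neither N2 nor C4 has a formal charge. C1 is drawn in the product with one defined configuration.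

The level is B3LYP-D3(BJ)/def2-SVP throughout, and the kind of energy is electronic; nothing was optimised in a solvent model: the gas-phase geometries are kept, and the energy in such a model is computed on them as they are; every barrier is taken from the separated molecules. For this step the calculation gives a barrier of 2.9 kcal/mol in the gas phase and of 6.0 kcal/mol in a conductor-like polarizable continuum model of acetonitrile; the shift with the change of medium is +3.1 kcal/mol. In the class as counted, 208 steps, the median shift of the barrier is +2.6 kcal/mol; eight of ten lie between +1.9 kcal/mol and +3.3 kcal/mol; this step, itself counted, lies within that span. As for a further step of this class, the barrier in the gas phase plus 2.6 kcal/mol serves as the estimate of the one in the conductor-like model of acetonitrile, in most cases within 0.7 kcal/mol, the farthest that the span runs from its median; the margin is on the shift alone, not on how true the continuum model is. Taking this step as the case, 2.9 kcal/mol plus 2.6 kcal/mol is 5.5 kcal/mol, while the conductor-like model of acetonitrile gives 6.0 kcal/mol, so that 0.5 kcal/mol lies between the two, inside the margin; without the 2.6 kcal/mol of the rule the gap is 3.1 kcal/mol.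

How often such an estimate holds was counted on some computed cases of the class; for further cases it may hold less often.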